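What can be read off the reactant `[H]/N=[CH:8]/[N:6](N)[CH2:7][NH2:4]`? N6 is the hub of the molecule. It carries an amino group, the methylene carbon C7 and the formimidoyl carbon C8. C7 in turn bears the amino nitrogen N4, and C8 is doubly bonded to an imine nitrogen that has one hydrogen.

Which bonds have to change to reach `N[N:6]=[CH2:7]` and `[H]/N=[CH:8]\[NH2:4]`? N4-C8 forms. N6-C8 breaks, and C7-N4 breaks as well. C7-N6, drawn single in the reactant, rises to a double bond in the product that keeps the amino group on N6. The four reacting atoms N4, C8, N6 and C7 form a ring of four at the saddle point, so the amino nitrogen changes its carbon partner within that small ring.

What would one expect from the structures alone? The forecaster reasoned that a four-membered ring should be costly. It thought that the nitrogen lone pairs in the ring and the developing imine would ease the electron flow, and it expected the barrier to be reduced by this. The forecaster argued that conjugation within the amidine unit stiffens the bond from N6 to C8, and that the amino group on N6 would add to this by donation. The forecaster held that the bond from C7 to N4 should stretch readily, because its rupture would build the new double bond and would make N4 a stronger nucleophile toward C8. It therefore expected the methylene-amine bond to be the further stretched and further advanced of the two breaking bonds.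

How long are the three bonds at the saddle point? The calculation gives N4-C8 at 1.57 Å and N6-C8 at 2.06 Å and C7-N4 at 1.57 Å at the transition state. On the bond to the hub nitrogen: the forecast of 1.92 Å for N6-C8 came out 0.14 Å too short, which counts as a hit. On the bond to the methylene carbon: the forecast of 2.05 Å for C7-N4 came out 0.48 Å too long.

How far has each bond come? A word on the measures is needed here: charges are IAO charges and bond orders are Wiberg bond orders in the IAO basis, at B3LYP-D3(BJ)/def2-SVP on the data set's geometries. By these measures N6-C8 has made 69% of its change in bond order at the transition state, and N4-C8 has made 66% of its change in bond order. For the remaining bond, C7-N4 has made 24% of its change in bond order. On the two breaking bonds set side by side: the blind forecast that C7-N4 would be further along than N6-C8 at the transition state does not hold: at the transition state, C7-N4 is less advanced than N6-C8. The bond orders themselves say it too: the bond order of N6-C8 at the transition state, 0.37, is smaller than that of C7-N4, 0.81. For the bond that becomes the imine, the calculation gives a bond order of 1.14 for C7-N6 at the transition state.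

What does that make of the saddle point as a whole? The calculation finds that on average the three forming and breaking bonds stand at 53% of their change in bond order, and the transition state is central. The unevenness among the bonds is expressed by a synchronicity of 0.72 at the transition state.

Where does the charge sit in the ring? The calculation puts a charge of -0.42 e on N6 at the transition state and a charge of 0.13 e on C8.

How high is the barrier? The convention comes before the number: unless something else is named, an energy here is an electronic energy at B3LYP-D3/TZVP in the gas phase, and a barrier is counted from the reactant as the data set optimised it on its own. The energies are the RGD1 data set's own, at B3LYP-D3/TZVP; the set assigned the saddle point to this reaction with a trained classifier and reports no path followed from it at a DFT level; bond orders and charges are ours, at B3LYP-D3(BJ)/def2-SVP on the data set's geometries. The calculation gives a barrier of 65.1 kcal/mol in electronic energy at B3LYP-D3/TZVP in the gas phase (above the reactant as the data set optimised it on its own). On the height of the climb: the blind forecast of 38.0 kcal/mol for the barrier in electronic energy at B3LYP-D3/TZVP in the gas phase (above the reactant as the data set optimised it on its own) came out 27.1 kcal/mol too low.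

How do the two sides compare? The calculation gives a reaction energy of 11.2 kcal/mol in electronic energy at B3LYP-D3/TZVP in the gas phase (between the molecules of the two sides, each as the data set optimised it on its own). For the way back, the two products joining again through the same four-membered ring, it gives a reverse barrier of 53.9 kcal/mol in electronic energy at B3LYP-D3/TZVP in the gas phase (above the separate products, each as the data set optimised it on its own).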